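In `C[Si](C)(C)[C:9](=[CH2:2])[CH2:4][S@:1](C)=[O:5]>>C[Si](C)(C)[C:9]([CH2:2][O:5][S:1]C)=[CH2:4]` the bond to be made is C2-O5 and the bond to be broken is C4-S1.

As drawn, from left to right, this step is a [2,3]-sigmatropic rearrangement of an allylic sulfoxide or selenoxide (the Mislow-Evans type).

What is the reactant? It is a neutral sulfoxide. S1 carries a methyl group, O5 and the methylene carbon C4, and it is drawn with a defined configuration. C4 is joined to C9, and C9 is joined by a double bond to the methylene end C2. So S1 stands on the allylic carbon C4, and C2, C9 and C4 make up the allyl unit.

What is the product? It is neutral as well and holds the same atoms in a new order. C2 now bears O5, and O5 links C2 to S1. S1 holds O5 and its methyl group, and the product is drawn with no configuration at S1. C4 is now the methylene end of a double bond to C9.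

Which other bonds change? C2-C9 drops to a single bond. C9-C4 rises to a double bond. S1-O5 drops to a single bond. Each of these three is present on both sides of the arrow and changes its order, and none of them counts as formed or broken. So the list runs to five bonds: one that forms, one that breaks and three that change order.

Which groups sit on the reacting atoms? C9 bears the trimethylsilyl group on both sides of the arrow, and the bond from silicon to C9 is in no list of change. C9 is the middle carbon of the allyl unit, directly next to C2 and C4. C2 and C4 are both methylene carbons, each with two hydrogens. The methyl group on S1 stays there from end to end. O5 carries no group of its own: in the reactant it is bound to S1 alone, in the product to S1 and C2.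

What shape do the reacting atoms take on the way across? At the saddle point they form a ring of five atoms, running through C2, C9, C4, S1 and O5 and back to C2.

Counted from the minimum at the reactant end of the path, the energies are electronic, at B3LYP-D3(BJ)/def2-SVP in the gas phase; how far a bond has come is measured by the share made of its change in Wiberg bond order from end to end of the path. The step has a barrier of 12.6 kcal/mol and a reaction energy of -10.7 kcal/mol. The saddle point in numbers: C2-O5 2.07 Å (bond order 0.36) and C4-S1 2.45 Å (bond order 0.38).

The 43 steps of its class, computed alike, have a median of 45% for how far the two forming and breaking bonds have come at the saddle point, and eight of ten lie between 39% and 48%; here it is 45% on the mean: this step lies inside that span. These steps split at their median reaction energy, -10.6 kcal/mol: the more downhill half has its saddle points at a median of 42%, the other half at 47%: in this class the bonds have come less far at the saddle points of the more downhill steps; this step is of the more downhill half. Over 116 classes computed alike the classes' saddle points lie at a median of 27% in the most downhill third of the classes, by their median reaction energies (-107.7 kcal/mol to -31.9 kcal/mol), of 40% in the middle third and of 51% in the third at the uphill end (-6.0 kcal/mol to +37.8 kcal/mol); this step's class, at -10.6 kcal/mol, stands in the middle third; for related steps textbooks know this direction, the more downhill the earlier the saddle point, as the Hammond postulate. A next step of this step's class has 6 points to allow for around the class's median: eight of ten or more of its steps keep within that; less far the more downhill that next step is. A basis as small as def2-SVP describes oxidised sulfur poorly. With the geometries unchanged, a better level, ωB97M-V/def2-TZVP, gives this step a barrier of 24.7 kcal/mol and a reaction energy of -0.4 kcal/mol. At ωB97M-V/def2-TZVP the median reaction energy for this step's class would be about -2 kcal/mol in place of -10.6 kcal/mol. In solution an allylic sulfoxide is as a rule more stable than its sulfenate, so that rearrangement usually runs slightly uphill.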